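The question is which way round the ylide `CC/[CH:9]=[N+:5](\C)[CH2-:1]` adds to the alkyne `c1cc([C:7]#[CH:2])co1`, and what barrier each orientation has.

In the ylide, N5 carries a methyl group and a formal positive charge. C1, one of its neighbours, is a bare methylene end with the formal negative charge. C9, its other neighbour, is joined to N5 by a double bond and bears a hydrogen and an ethyl group. In the alkyne, the triple bond runs between C7, which bears the furan ring, and C2, which bears a hydrogen. Each end of the ylide must bond to one end of the alkyne, so a ring of five atoms can close in two ways.

Two bonds form on each path. On the substituted carbon at substituted carbon path, C9-C7 and C1-C2 form, giving `CC[C@@H:9]1[C:7](c2ccoc2)=[CH:2][CH2:1][N:5]1C`. On the substituted carbon at unsubstituted carbon path, C9-C2 and C1-C7 form, giving `CC[C@H:9]1[CH:2]=[C:7](c2ccoc2)[CH2:1][N:5]1C`. In the ring of `CC[C@@H:9]1[C:7](c2ccoc2)=[CH:2][CH2:1][N:5]1C`, the ethyl-bearing C9 and the furan-bearing C7 are neighbours; in the ring of `CC[C@H:9]1[CH:2]=[C:7](c2ccoc2)[CH2:1][N:5]1C`, C2 stands between them. On both paths C9-N5 drops to a single bond, and the triple bond between C7 and C2 is left as a double bond in the ring.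

From the structures one would expect the ylide to act as the nucleophilic partner and the alkyne as the acceptor. The forecaster reasoned that the ethyl group on C9 would push orbital amplitude away from that carbon, leaving the larger donor coefficient on C1. It reasoned that C2 would best accept nucleophilic charge because the developing character on C7 would be delocalised into the furan ring. The forecaster expected that pairing C1 with C2 would give the substituted carbon at substituted carbon path the lower barrier. The forecaster judged that the contact between the ethyl group and the furan ring would pull the other way, and that the margin should be small.

Unless something else is named, an energy here is an electronic energy at ωB97M-V/def2-TZVP on geometries from B3LYP-D3(BJ)/def2-SVP in the gas phase and a barrier is counted from the separated molecules. On the order of the two barriers, the blind forecast that the substituted carbon at substituted carbon path would have the lower barrier holds: the barrier in electronic energy above the separated molecules at ωB97M-V/def2-TZVP//B3LYP-D3(BJ)/def2-SVP in the gas phase on the substituted carbon at substituted carbon path, -3.1 kcal/mol, is lower than that on the substituted carbon at unsubstituted carbon path, -1.7 kcal/mol. The blind forecast of 1.5 kcal/mol for the gap by which the substituted carbon at substituted carbon path would lie below the other, both barriers taken in electronic energy above the separated molecules at ωB97M-V/def2-TZVP//B3LYP-D3(BJ)/def2-SVP in the gas phase, came out 0.1 kcal/mol too large, which counts as a hit.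

Next come the two transition states, where the reacting atoms form a ring of five atoms. By bond order is meant the Wiberg bond order in the IAO basis, at B3LYP-D3(BJ)/def2-SVP. On the path joining C9 to C7, C9-C7 has made 10% of its change in bond order at the transition state of the substituted carbon at substituted carbon path, and C1-C2 has made 16% of its change in bond order. On the path joining C9 to C2, C9-C2 has made 18% of its change in bond order at the transition state of the substituted carbon at unsubstituted carbon path, and C1-C7 has made 14% of its change in bond order. The transition state is early in both paths.

As for the choice between the two paths, the substituted carbon at substituted carbon path is favoured over the substituted carbon at unsubstituted carbon path, of the paths computed, and the barrier in electronic energy above the separated molecules at ωB97M-V/def2-TZVP//B3LYP-D3(BJ)/def2-SVP in the gas phase of the substituted carbon at unsubstituted carbon path lies 1.4 kcal/mol above that of the substituted carbon at substituted carbon path.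

Set side by side, the mean share of their change in bond order that the two forming bonds have made at the transition state of the substituted carbon at substituted carbon path, 13%, and that at the transition state of the substituted carbon at unsubstituted carbon path, 16%, are about the same. A second comparison concerns the synchronicity of the two forming bonds: the synchronicity at the transition state of the substituted carbon at unsubstituted carbon path, 0.87, is larger than that at the transition state of the substituted carbon at substituted carbon path, 0.78. For the two products, the reaction energy in electronic energy between the separate, relaxed molecules of the two sides at ωB97M-V/def2-TZVP//B3LYP-D3(BJ)/def2-SVP in the gas phase on the substituted carbon at substituted carbon path, -93.4 kcal/mol, and that on the substituted carbon at unsubstituted carbon path, -93.3 kcal/mol, are about the same. The geometry optimisation has energies of its own: the barrier in electronic energy above the separated molecules at B3LYP-D3(BJ)/def2-SVP in the gas phase on the substituted carbon at unsubstituted carbon path, -4.0 kcal/mol, is higher than that on the substituted carbon at substituted carbon path, -5.8 kcal/mol.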